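How close can a forecast made from the structures alone come to this barrier and this transition state?

The forecaster could see the two structures, the bonds that change, the level and the medium; it could see no number of the calculation. Here is the step as drawn: `C1CC1[c:7]1[n:11][n:4][cH:6][n:10][n:1]1.O=[N+]([O-])/[CH:2]=[CH:3]/C1CC1>>O=[N+]([O-])[C@H:2]1[C@H:6]2[N:4]=[N:11][C@:7](C3CC3)([N:1]=[N:10]2)[C@@H:3]1C1CC1`. As drawn, from left to right, this step is a Diels-Alder reaction of an azine with an alkene or allene. Partner A is `[cH:6]1[n:4][n:11][c:7](C2CC2)[n:1][n:10]1`, which bears N1, N4, C6, C7, N10 and N11, and partner B is `O=[N+]([O-])/[CH:2]=[CH:3]/C1CC1`, which bears C2 and C3.

Let us read the drawing slowly. Partner A is a six-membered ring of four nitrogens and two carbons. The ring carbon C6 carries a hydrogen, and the ring carbon C7 carries a cyclopropyl group. In partner B the double bond joins C2 and C3; C2 carries the nitro group and C3 carries a cyclopropyl group. The bonds C6-C2 and C7-C3 form, so the two alkene carbons bridge the ring. C2-C3 drops to a single bond, and N10-N1 and N4-N11 rise to double bonds.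

Now follow the forecaster's reasoning. The forecaster judged that C6 would be the more accessible and more electrophilic end of the ring. The forecaster reasoned that the larger lobe of the occupied frontier orbital of partner B should sit on C2, so that C2 should lead the bonding and pair with C6. It expected the contact C7-C3 to be electronically weaker and to lag. The forecaster pictured C6-C2 as fairly well developed at the transition state and C7-C3 as clearly longer. The forecaster thought that the nitro group should raise the barrier by making partner B a poorer donor to the ring. It expected the driving force toward the bicyclic adduct to help. It pictured the transition state as central, neither early nor late.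

With that in mind, we can turn to the calculation and begin with geometry. Take the new bond at the nitro-bearing carbon: the path ends at a C6-C2 distance of 1.54 Å at the product end of the path, and the optimised structure has a C6-C2 distance of 2.00 Å at the transition state. The forecast of 2.15 Å for C6-C2 proved 0.15 Å too long, which counts as a hit. At the two cyclopropyl-bearing carbons the path ends at a C7-C3 distance of 1.57 Å at the product end of the path, and the optimised structure has a C7-C3 distance of 2.24 Å at the transition state. For this contact, the forecast of 2.45 Å for C7-C3 proved 0.21 Å too long.

Lengths are one yardstick, and bond order is a second one. Here the bond orders are of Wiberg's kind, in the IAO basis and the charges are IAO charges, at B3LYP-D3(BJ)/def2-SVP. The calculation has C6-C2 with a bond order of 0.45 at the transition state and C7-C3 with a bond order of 0.32. Inside the old framework of the partners there stand C2-C3 with a bond order of 1.39, N10-N1 with a bond order of 1.62 and N4-N11 with a bond order of 1.61. Set against the whole path, C6-C2 stands at 47% of its change in bond order, and C7-C3 stands at 35% of its change in bond order. The two forming bonds have made 41% of their change in bond order on average, with a synchronicity of 0.85 at the transition state. The blind forecast that the transition state would be central holds: the saddle point is central.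

That leaves the energies, so we need to fix the convention. Here the level is B3LYP-D3(BJ)/def2-TZVP//B3LYP-D3(BJ)/def2-SVP in the gas phase, energies are told in electronic energy and a barrier is measured from the separated molecules, save where something else is named. For the step from end to end, the calculation gives a reaction energy of -8.0 kcal/mol at B3LYP-D3(BJ)/def2-TZVP//B3LYP-D3(BJ)/def2-SVP in the gas phase, in electronic energy, between the separate, relaxed molecules of the two sides. Next we look at the orbitals of the separate partners: the gap from the HOMO of partner B to the LUMO of partner A at B3LYP-D3(BJ)/def2-SVP, 4.7 eV, is larger than the gap from the HOMO of partner A to the LUMO of partner B at B3LYP-D3(BJ)/def2-SVP, 4.1 eV. Charge moves between them on the way up, and partner B has given up 0.08 e of charge at the transition state, while partner A has taken up 0.08 e of charge at the transition state.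

Taking the climb apart helps here. Each partner pays to reach its shape at the transition state, and the two then get something back from each other. The 21.9 kcal/mol of electronic energy to distort partner A, the 14.8 kcal/mol of electronic energy to distort partner B and the electronic interaction energy of -21.9 kcal/mol between them add up to the barrier of 14.8 kcal/mol in electronic energy above the separated molecules at B3LYP-D3(BJ)/def2-SVP in the gas phase. Comparing the two partners, the electronic distortion energy of partner B at B3LYP-D3(BJ)/def2-SVP in the gas phase, 14.8 kcal/mol, is smaller than that of partner A, 21.9 kcal/mol. The final figure for the climb comes out as a barrier of 20.1 kcal/mol at B3LYP-D3(BJ)/def2-TZVP//B3LYP-D3(BJ)/def2-SVP in the gas phase, in electronic energy, above the separated molecules. The blind forecast of 23.0 kcal/mol for the barrier in electronic energy above the separated molecules at B3LYP-D3(BJ)/def2-TZVP//B3LYP-D3(BJ)/def2-SVP in the gas phase proved 2.9 kcal/mol too high. B3LYP-D3(BJ)/def2-TZVP puts this step's reaction energy too high: on the same geometries ωB97M-V/def2-TZVP gives -19.6 kcal/mol.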